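The forecaster thought at once of a hydrogen hopping between two neighbours. In the amine `C[N:1]([CH3:4])C(C)(C)C` the nitrogen N1 bears a tert-butyl group and two methyl groups, and C4 is the carbon of one of these methyl groups. H4 sits on C4. In the product `[CH2-:4][N@H+:1](C)C(C)(C)C` the same hydrogen sits on N1, which now has a formal positive charge, and C4 is left with a formal negative charge. The bond C4-H4 breaks and the bond N1-H4 forms, while the link between C4 and N1 stays as drawn.

The forecaster reasoned that H4 would have to cross a very short carbon-nitrogen bond. It reasoned that the three atoms C4, H4 and N1 would be held in acute angles with poor overlap at the top of the path. The forecaster argued that the lone pair on N1 would be taken up by the new bond and could give no further help. In the forecaster's view the alkyl groups on N1 would offer only weak donation toward the growing positive charge, and they would do nothing for the negative centre at C4. The forecaster assumed that a product with separated charges would find no support in a medium free of solvent and counterion. The forecaster concluded that such a product would lie high above the amine and that the barrier should be that of an unassisted shift of this kind. The forecaster inferred that the transition state should be late, that C4-H4 should be considerably stretched there, and that N1-H4 should be close to its final length.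

The geometry comes next. The path starts from a C4-H4 distance of 1.10 Å at the reactant end of the path. The optimised saddle point has a C4-H4 distance of 1.43 Å at the transition state. For this breaking bond, the forecast of 1.38 Å for C4-H4 is 0.05 Å shorter than the calculated value and counts as a hit. The other contact of H4 at the same point is an N1-H4 distance of 1.14 Å, and the path ends with an N1-H4 distance of 1.02 Å at the product end of the path. On the bond to nitrogen: the blind forecast of 1.22 Å for N1-H4 at the transition state is 0.08 Å longer than the calculated value and counts as a hit.

How the electrons are shared at the saddle point needs a convention: the charges are IAO charges and the bond orders are of Wiberg's kind, in the IAO basis, at B3LYP-D3(BJ)/def2-SVP. The computed structure shows a bond order of 0.55 for N1-H4 at the transition state and a bond order of 0.34 for C4-H4. Counted as progress, the two forming and breaking bonds have made 64% of their change in bond order on average. Along the path the bonds change in one stage. The carbon goes from a charge of -0.27 e on C4 at the reactant end of the path to a charge of -0.59 e on C4 at the transition state. The migrating hydrogen goes from a charge of 0.13 e on H4 at the reactant end of the path to a charge of 0.30 e on H4 at the transition state. The blind forecast that the transition state would be late holds: the saddle point is late.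

What remains is the height of the path, and here too a convention applies: barriers are counted from the minimum at the reactant end of the path; unless something else is named they are given in electronic energy, in the gas phase, at ωB97M-V/def2-TZVP//B3LYP-D3(BJ)/def2-SVP. The two ends of the path are separated by a reaction energy of 58.0 kcal/mol in electronic energy between the minima at the two ends of the path at ωB97M-V/def2-TZVP//B3LYP-D3(BJ)/def2-SVP in the gas phase. For the climb to the saddle point the calculation finds a barrier in electronic energy above the minimum at the reactant end of the path at ωB97M-V/def2-TZVP//B3LYP-D3(BJ)/def2-SVP in the gas phase that comes to 76.1 kcal/mol. As to this height, the blind forecast of 82.0 kcal/mol for the barrier in electronic energy above the minimum at the reactant end of the path at ωB97M-V/def2-TZVP//B3LYP-D3(BJ)/def2-SVP in the gas phase lies 5.9 kcal/mol over the calculated value.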